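Two new bonds have to be made in `CC(C)/[CH:2]=[S+:9]/[O-:4].CCO[C:3](C)=[CH2:1]>>CCO[C@@:3]1(C)[C@H:2](C(C)C)[S:9][O:4][CH2:1]1`: C2-C3 and O4-C1. No drawn bond breaks outright, but two double bonds are spent on the way: C2-S9 drops to a single bond, and C3-C1 drops to a single bond.

The step drawn here, read from left to right, is a 1,3-dipolar cycloaddition of a sulfine (a thiocarbonyl oxide) to an alkene.

Take nothing from the name; read the atoms. In the sulfine, C2 carries an isopropyl group and one hydrogen, S9 carries the formal positive charge and O4 the formal negative charge. In the alkene, C3 carries an ethoxy group and a methyl group, while C1 is a bare methylene end. The two ends of the sulfine, C2 and O4, are joined to the two ends of the alkene, C3 and C1, and the drawn product holds a five-membered ring: C3, C2, S9, O4 and C1 in turn. S9 stands between C2 and O4 and gains no new partner, and the formal charges on S9 and O4 are gone. In the drawn product C3 has four neighbours other than hydrogen: the ethoxy oxygen, the methyl carbon, C1 and C2. Both C2 and C3 are stereocentres as drawn.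

The drawing names the bonds and the ring, and it stops there. For the costs, a convention: the level is B3LYP-D3(BJ)/def2-SVP in the gas phase and the energies are given in electronic energy, unless something else is named; a barrier is counted from the complex of the two partners. For the bonds, bond orders are Wiberg bond orders in the IAO basis.

How far apart do C2 and C3 stand on the climb, and O4 and C1? At 24% of the stretch of the path in which the bonds change the electronic energy at B3LYP-D3(BJ)/def2-SVP in the gas phase is 19.6 kcal/mol above the complex of the two partners, with C2-C3 at 2.46 Å (bond order 0.13), O4-C1 at 2.29 Å (0.14).

Where, in the changes at C2-C3 and O4-C1, does the transition state lie? The transition state comes at 49% of the stretch of the path in which the bonds change. Judged by how far the bond changes have come, the transition state is central.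

And how high is it? The calculation gives a 26.0 kcal/mol barrier in electronic energy above the complex of the two partners at B3LYP-D3(BJ)/def2-SVP in the gas phase. Beside it stands a 34.8 kcal/mol barrier in electronic energy above the complex of the two partners at ωB97M-V/def2-TZVP//B3LYP-D3(BJ)/def2-SVP in the gas phase.

Does one end of the sulfine run off alone, so that C2-C3 and O4-C1 change one after the other, or do they move as a pair? Along the path C2-C3 and O4-C1 change together.

And at the transition state itself, is either C2-C3 or O4-C1 the further along? C2-C3 and O4-C1 are about equally far along at the transition state.

Past the saddle point, how far apart are C2 and C3, and O4 and C1? At 74% of the stretch of the path in which the bonds change the electronic energy at B3LYP-D3(BJ)/def2-SVP in the gas phase is 14.8 kcal/mol above the complex of the two partners, with C2-C3 at 1.96 Å (bond order 0.71), O4-C1 at 1.80 Å (0.75).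

At 74% of that stretch the path is not yet at its end: the energy there lies 40.8 kcal/mol above the minimum at the product end of the path. The whole step comes out with a -26.0 kcal/mol reaction energy in electronic energy between the minima at the two ends of the path at B3LYP-D3(BJ)/def2-SVP in the gas phase. Oxidised sulfur needs a larger basis than def2-SVP. B3LYP-D3(BJ)/def2-SVP puts this step's reaction energy too low: on the same geometries ωB97M-V/def2-TZVP gives -20.4 kcal/mol.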